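`CC(=O)[C:9](C)=[N+:1]=[N-:5].N#C[C:6]#[CH:4]`

The four diazo compounds discussed here differ at one position, and that position is a reacting atom. In each of them the diazo carbon C9 carries a methyl group and one other group: acetyl in `CC(=O)[C:9](C)=[N+:1]=[N-:5]`, phenyl in `C[C:9](=[N+:1]=[N-:5])c1ccccc1`, cyano in `C[C:9](C#N)=[N+:1]=[N-:5]` and methoxycarbonyl in `COC(=O)[C:9](C)=[N+:1]=[N-:5]`. C9 is doubly bonded to the central nitrogen N1, and N1 to the terminal nitrogen N5. The partner is the same throughout, the alkyne `[CH:4]#[C:6]C#N`, whose triple bond joins C6, which bears a cyano group, to C4, which bears a hydrogen. The acetyl member can stand for the whole change: `CC(=O)[C:9](C)=[N+:1]=[N-:5].N#C[C:6]#[CH:4]>>CC(=O)[C@@:9]1(C)[N:1]=[N:5][CH:4]=[C:6]1C#N`. Two bonds form, C9-C6 and N5-C4, and the reacting atoms make a ring of five atoms at the transition state. In the drawn product C9-N1 has dropped to a single bond, C6 and C4 are joined by a double bond, and C9 is a ring carbon bearing its methyl group and the group that varies.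

The kind of carbon attached to C9 divides the members into three sets. In the acetyl and methoxycarbonyl members it is a carbonyl carbon, which carries a methyl group in the one and a methoxy group in the other. In the cyano member it is the carbon of a carbon-nitrogen triple bond. In the phenyl member it is a carbon of a six-membered ring.

The forecaster judged that the alkyne would be electron-poor because of its cyano group, and it reasoned that the barrier should depend on how easily each diazo compound donates electron density. The forecaster reasoned that the phenyl group would be only weakly withdrawing, and it expected that this member would have the lowest barrier. The forecaster argued that the ester group would withdraw electrons by conjugation, but that its alkoxy oxygen would feed some density back, and it expected that this member would come second. The forecaster reasoned that the acetyl group would be a stronger acceptor because a ketone would lack that alkoxy donation, and it expected that this member would come third. The forecaster judged that the cyano group would be the strongest acceptor of the four, and it expected that this compound would be the least nucleophilic and have the highest barrier.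

Energies now enter the discussion, and their convention comes with them. Unless something else is named, an energy here is an electronic energy at ωB97M-V/def2-TZVP on geometries from B3LYP-D3(BJ)/def2-SVP in the gas phase, and a barrier is counted from the separated molecules. On the sequence of the four members, the blind forecast that the barriers would rise in the order the phenyl member, the methoxycarbonyl member, the acetyl member and the cyano member holds as far as the calculation tells them apart: in rising order of the barrier in electronic energy above the separated molecules at ωB97M-V/def2-TZVP//B3LYP-D3(BJ)/def2-SVP in the gas phase: the phenyl member, 8.8 kcal/mol; the methoxycarbonyl member, 13.9 kcal/mol, and the acetyl member, 14.5 kcal/mol, and the cyano member, 14.6 kcal/mol, about the same. Across the series the calculation has a range of 5.8 kcal/mol between the lowest and the highest value of the barrier in electronic energy above the separated molecules at ωB97M-V/def2-TZVP//B3LYP-D3(BJ)/def2-SVP in the gas phase in the series. A companion figure is a range of 6.4 kcal/mol between the lowest and the highest value of the barrier in electronic energy above the separated molecules at B3LYP-D3(BJ)/def2-SVP in the gas phase in the series.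

How does the reaction energy vary from member to member? Closing the ring of `CC(=O)[C@@]1(C)N=NC=C1C#N` comes with a reaction energy for the acetyl member of -49.8 kcal/mol in electronic energy between the separate, relaxed molecules of the two sides at ωB97M-V/def2-TZVP//B3LYP-D3(BJ)/def2-SVP in the gas phase. Formation of `C[C@]1(c2ccccc2)N=NC=C1C#N` carries a reaction energy for the phenyl member of -55.4 kcal/mol in electronic energy between the separate, relaxed molecules of the two sides at ωB97M-V/def2-TZVP//B3LYP-D3(BJ)/def2-SVP in the gas phase. The ring `C[C@]1(C#N)N=NC=C1C#N` stands at a reaction energy for the cyano member of -50.8 kcal/mol in electronic energy between the separate, relaxed molecules of the two sides at ωB97M-V/def2-TZVP//B3LYP-D3(BJ)/def2-SVP in the gas phase. Next comes `COC(=O)[C@]1(C)N=NC=C1C#N`, with a reaction energy for the methoxycarbonyl member of -49.3 kcal/mol in electronic energy between the separate, relaxed molecules of the two sides at ωB97M-V/def2-TZVP//B3LYP-D3(BJ)/def2-SVP in the gas phase.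

The saddle points themselves remain to be described. Bond orders are Wiberg bond orders in the IAO basis and charges are IAO charges, at B3LYP-D3(BJ)/def2-SVP. In terms of position on the path, the transition state is early in all four members. How long are the two new bonds there? In rising order of the length of C9-C6 at the transition state: the methoxycarbonyl member, 2.31 Å, and the acetyl member, 2.32 Å, and the cyano member, 2.32 Å, about the same; the phenyl member, 2.36 Å. In rising order of the length of N5-C4 at the transition state: the acetyl member, 2.08 Å; the methoxycarbonyl member, 2.12 Å, and the phenyl member, 2.12 Å, and the cyano member, 2.14 Å, about the same. As for progress along these two bonds, N5-C4 and C9-C6 are about equally far along at the transition state of the methoxycarbonyl member.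

Charges are the remaining quantity, and the two diazo atoms that take up new bonds are the place to begin. In rising order of the charge on C9 at the transition state: the acetyl member, 0.00 e, and the methoxycarbonyl member, 0.00 e, and the cyano member, 0.01 e, about the same; the phenyl member, 0.06 e. In rising order of the charge on N5 at the transition state: the phenyl member, -0.08 e; the acetyl member, -0.04 e, and the cyano member, -0.04 e, and the methoxycarbonyl member, -0.04 e, about the same. The alkyne carbons complete the account, with C6 with a charge of -0.12 e at the transition state of the acetyl member beside C4 with a charge of -0.14 e. Next come C6 with a charge of -0.12 e at the transition state of the phenyl member and C4 with a charge of -0.15 e. Then there are C6 with a charge of -0.10 e at the transition state of the cyano member and C4 with a charge of -0.15 e. The account closes with C6 with a charge of -0.11 e at the transition state of the methoxycarbonyl member and C4 with a charge of -0.15 e.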